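What sits on the reacting atoms of `Br/[CH:3]=[CH:6]/[CH:1]=[CH2:8].C/[CH:4]=[CH:9]/C=O>>C[C@@H:4]1[C@H:3](Br)[CH:6]=[CH:1][CH2:8][C@H:9]1C=O`? A bromine stands on C3, and its neighbour C6 carries only hydrogen. The far end of the diene, C8, is a bare methylene end. In the second molecule a methyl group stands on C4 and a formyl group on C9. As drawn, from left to right, this step is a Diels-Alder reaction.

What must change? C8-C9 and C3-C4 form, so a six-membered ring closes. C1-C6 rises to a double bond, while C8-C1, C6-C3 and C9-C4 each drop to a single bond. At the transition state the reacting atoms form a ring of six atoms, and the path is the exo one.

How hard should this be? From the structures one would expect the bromine on C3 to leave the diene roughly neutral in reactivity. The formyl group should activate the other partner by lowering its empty orbital. The forecaster reasoned that the methyl group on C4 would raise the barrier somewhat because C3 also carries bromine. The forecaster judged the step to be a fairly normal thermal one.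

And how much energy should come out? The forecaster reasoned that turning two pi bonds into two sigma bonds would be strongly exothermic. The substituents should give some of that back, and the lost conjugation of the aldehyde with its alkene should do the same.

A number means nothing until its terms are fixed: what follows is electronic energy at ωB97M-V/def2-TZVP on geometries from B3LYP-D3(BJ)/def2-SVP in the gas phase, with each barrier counted from the separated molecules, wherever nothing else is named. How high is the saddle point, then? The climb comes out as an 18.8 kcal/mol barrier at ωB97M-V/def2-TZVP//B3LYP-D3(BJ)/def2-SVP in the gas phase, in electronic energy, above the separated molecules. The blind forecast of 24.0 kcal/mol for the barrier in electronic energy above the separated molecules at ωB97M-V/def2-TZVP//B3LYP-D3(BJ)/def2-SVP in the gas phase lies 5.2 kcal/mol over the calculated value.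

Can the count start from somewhere else? A second starting point carries a 20.0 kcal/mol barrier at ωB97M-V/def2-TZVP//B3LYP-D3(BJ)/def2-SVP in the gas phase, in electronic energy, above the complex of the two partners. How far apart do the two zeros lie on the geometry's own level? Counted from the complex of the two partners the barrier in electronic energy at B3LYP-D3(BJ)/def2-SVP in the gas phase is 3.8 kcal/mol higher than counted from the separated molecules. Keep basis-set superposition in mind: with a double-zeta basis, partners that sit close use each other's basis functions, so the complex and the saddle point both come out a few kcal/mol too low relative to the separated molecules.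

Does the height depend on the method, with the structures held fixed? Level after level on the same structures (the saddle point and the minima on both sides, from B3LYP-D3(BJ)/def2-SVP), the barrier in electronic energy above the separated molecules in the gas phase reads 12.1 kcal/mol at B3LYP-D3(BJ)/def2-SVP, 16.6 kcal/mol at B3LYP-D3(BJ)/def2-TZVP, 18.0 kcal/mol at M06-2X/def2-TZVP and 18.8 kcal/mol at ωB97M-V/def2-TZVP. What does each change amount to on its own? From B3LYP-D3(BJ)/def2-SVP to B3LYP-D3(BJ)/def2-TZVP//B3LYP-D3(BJ)/def2-SVP the barrier, counted from the separated molecules, rises by 4.5 kcal/mol; both barriers are in electronic energy in the gas phase. The other shift has the same start: from B3LYP-D3(BJ)/def2-SVP to M06-2X/def2-TZVP//B3LYP-D3(BJ)/def2-SVP the barrier, counted from the separated molecules, rises by 5.9 kcal/mol; both barriers are in electronic energy in the gas phase.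

Where does the step lead? The path ends with a reaction energy of -41.9 kcal/mol at ωB97M-V/def2-TZVP//B3LYP-D3(BJ)/def2-SVP in the gas phase, in electronic energy, between the minima at the two ends of the path. The geometry's own level gives a reaction energy of -37.8 kcal/mol at B3LYP-D3(BJ)/def2-SVP in the gas phase, in electronic energy, between the minima at the two ends of the path. The relaxed partners give a reaction energy of -43.8 kcal/mol at ωB97M-V/def2-TZVP//B3LYP-D3(BJ)/def2-SVP in the gas phase, in electronic energy, between the separate, relaxed molecules of the two sides. The blind forecast of -35.0 kcal/mol for the reaction energy in electronic energy between the separate, relaxed molecules of the two sides at ωB97M-V/def2-TZVP//B3LYP-D3(BJ)/def2-SVP in the gas phase lies 8.8 kcal/mol over the calculated value.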